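What exactly changes in this step, `COC(=O)c1ccc([C@@H:1]([F:8])[CH2:4][SiH3:3])cc1>>COC(=O)c1ccc([CH:1]=[CH2:4])cc1.[F:8][SiH3:3]`, and what is each molecule on the two sides?

Begin with the bonds: Si3-F8 has to be made, while Si3-C4 and C1-F8 have to be broken. As drawn, from left to right, this step is a four-centre beta-elimination of a 2-substituted ethylsilane.

The reactant is a methyl benzoate with a two-carbon chain on the ring, para to the ester group. C1 is the chain carbon attached to the ring, and it is a stereocentre as drawn, bearing F8 and one hydrogen. C4 is the chain's other carbon, a methylene group joined to Si3, and Si3 carries three hydrogens. The fluorine and the silicon stand on adjacent carbons, joined through C4-C1.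

On the product side there are two molecules. One is a styrene with the ester group para to its vinyl group. C4 is the methylene end of that vinyl group, and C1 is its ring-bound carbon. There C4-C1 rises to a double bond, and C1 has ceased to be a stereocentre. The other molecule is fluorosilane, in which Si3-F8 is the new bond.

Throughout this class one molecule becomes two; everything here is at B3LYP-D3(BJ)/def2-SVP in the gas phase, the geometries and harmonic frequencies too; both reaction energies are differences between the separate, relaxed molecules of the two sides, product side less reactant side; 298.15 K, every species an ideal gas at 1 atm. The electronic reaction energy of this step, -9.7 kcal/mol, becomes -22.9 kcal/mol in free energy: the correction amounts to -13.2 kcal/mol. The entropy term alone comes to -11.5 kcal/mol: two molecules move and turn freely where one did, and what was vibration is now free motion; beside the entropy term stands -1.7 kcal/mol of zero-point energy and thermal enthalpy. Class aside, over 8,144 computed steps in which one molecule becomes two, none larger than 24 non-hydrogen atoms, the median of the corrections is -15.1 kcal/mol and four in five fall between -17.1 kcal/mol and -13.3 kcal/mol; a step of an unknown class can go by this: take 15.1 kcal/mol off its electronic reaction energy, give or take 2.0 kcal/mol. That margin comes from the steps counted, most of which lose a small molecule, and does not hold for every class: many steps that split a molecule take off about 18 kcal/mol. For the 158 steps counted in this class alone the correction has a median of -13.3 kcal/mol and spans -14.4 kcal/mol to -12.7 kcal/mol in four cases of five; this step lies inside that range. The reaction energy in free energy of a further step of this class is estimated by its electronic reaction energy less 13.3 kcal/mol, the margin being 1.1 kcal/mol, that range's farthest reach from its median; it is the correction's spread that the margin measures: how accurate the reaction energy is at this level is another matter. This step by the coarser rule: -24.8 kcal/mol, against -22.9 kcal/mol from the calculation, a gap of 1.9 kcal/mol, inside that rule's margin of 2.0 kcal/mol. The class's rule yields -9.7 kcal/mol less 13.3 kcal/mol, that is -23.0 kcal/mol, and leaves 0.1 kcal/mol to the computed -22.9 kcal/mol: inside the class's margin of 1.1 kcal/mol; here the class's rule comes nearer.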